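`C/[C:6](O[C:3](=O)[NH2:8])=[CH:10]\N>>C[C:6]1([CH:10](N)[NH2:8])O[C:3]1=O` is the first reaction. `C[CH2:4][C:7](N)([OH:12])[CH:2]=[CH2:13]>>C[CH2:4][CH:2]([CH3:13])[C:7](N)=[O:12]` is the second reaction. Both are drawn with labels on the reacting atoms, and these labels name the atoms from here on. Neither drawing carries a formal charge.

Start with what goes into the first reaction. It is an open chain built round a carbon-carbon double bond between C6 and C10. C6 carries a methyl group and an oxygen atom. C10 carries a hydrogen and an amino group. The oxygen on C6 leads on to C3, which holds a doubly bonded oxygen and the amino nitrogen N8. C3, its two oxygens and N8 make up a carbamate group, tied to the double bond through its single-bonded oxygen. Bonds to hydrogen sit on the methyl group, on C10, on the amino group of C10 and on N8.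

Now the changes. Two new bonds form, C3-C6 and N8-C10. One bond breaks, C3-N8. C6-C10 drops to a single bond. Read along the atoms, N8 moves from C3 to C10, and C3 binds C6 in its place. Every hydrogen stays on the atom that holds it in the starting drawing.

What stands at the end is a three-membered ring of C3, C6 and the oxygen between them, with C3 still carrying its carbonyl oxygen. C6 has the methyl group and C10 outside that ring. C10 now bears two amino groups, the one it had and N8, beside its hydrogen. The double bond and the carbamate group of the start are gone. At the transition state the reacting atoms form a ring of four atoms: C3, C6, C10 and N8.

Each barrier is counted from the minimum at the reactant end of the path; all stand at ωB97M-V/def2-TZVP on geometries from B3LYP-D3(BJ)/def2-SVP in the gas phase. Temperature 298.15 K; zero-point and thermal terms from a frequency calculation at B3LYP-D3(BJ)/def2-SVP. The barrier of the first reaction, kind by kind, in kcal/mol: 67.4 (electronic energy), 66.4 (with zero-point energy), 65.4 (enthalpy), 68.1 (free energy, harmonic, 1 atm), 67.6 (free energy, low modes after Grimme, 1 M).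

A different chain goes into the second reaction. C7 stands at its centre and carries four groups: an amino group, a hydroxyl group made of O12 and H12, an ethyl group joined through C4, and a vinyl group made of C2 and C13. Bonds to hydrogen sit on the ethyl group, on the vinyl group, on the amino group and on O12.

Two things move here. H12 moves from O12 to C13: O12-H12 breaks and C13-H12 forms. The ethyl group moves from C7 to C2: C7-C4 breaks and C4-C2 forms. Beside these two pairs, C7-O12 rises to a double bond and C2-C13 drops to a single bond.

At the end C7 holds the amino group and the doubly bonded O12, which together make an amide group, and C7 stays joined to C2. C13 has become a methyl group. C2 bears that methyl group, the ethyl group, the amide carbon C7 and one hydrogen. The chain stays open on both sides of the drawing. At the transition state the reacting atoms form a ring of six atoms: C13, H12, O12, C7, C4 and C2.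

For the second reaction, in kcal/mol: 72.4 in electronic energy, 68.5 with zero-point energy, 68.2 as an enthalpy, 68.7 as a free energy (harmonic, 1 atm), 68.7 as a free energy (low modes after Grimme, 1 M).

A move of the standard state from 1 atm to 1 M changes neither free-energy barrier: one species goes in and one saddle point comes out in each reaction. Apart from the standard state, the last step moves the first reaction's barrier by -0.5 and the second's by 0.0 kcal/mol: the low modes' treatment after Grimme.

Back to the two drawings. Each starting chain holds a carbon-carbon double bond that ends up single, and each holds a carbon bearing both an oxygen and an amino nitrogen. In each, a group travels from one carbon to a carbon of the double bond: an amino nitrogen in the first reaction, an ethyl group in the second reaction. A carbonyl group stands in the first reaction from start to end, while in the second reaction it appears on the way, out of a hydroxyl group. The second reaction also moves a hydrogen between two atoms. The first reaction ends in a ring, and the second reaction ends in an open chain.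

Side by side, one or more of the bonds that form or break in the second reaction end at a hydrogen atom, in the first reaction none does; both start from one molecule and end as one; the two are paired because their electronic barriers lie within 5.0 kcal/mol, their heavy atoms within three, they share no molecule and are not of one class. In electronic energy the second reaction's barrier is the higher by 5.0 kcal/mol, in free energy (low modes after Grimme, 1 M) by 1.1 kcal/mol: the gap has shrunk by 3.9 kcal/mol. Step by step, the first reaction's barrier less the second's changes by +2.9 with zero-point energy, by -0.7 on the way to enthalpy, by +2.2 on the way to free energy and by -0.5 kcal/mol in the last step; a plus raises the first reaction's barrier against the second's. The largest of the four parts is that of zero-point energy; that step leads in 74 of every 100 pairs of this kind (a hydrogen at the changing bonds in one reaction alone; both from one molecule to one) chosen as this one is, computed alike, in which one step leads at all; zero-point energy and the step to enthalpy pull against each other. With zero-point energy the second reaction's barrier changes by -3.9 and the first reaction's by -1.0 kcal/mol: the lower step is the second reaction's.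

O12-H12 breaks in the second reaction, and it sits in the hydroxyl group on C7, next to the amino group. Counted off the drawings, the first reaction has eight bonds to hydrogen at its start and the second eleven. Above 2,500 cm-1 the first reaction has eight modes in the reactant and eight at the saddle point, the second eleven and ten; in both the first count equals the number of bonds to hydrogen atoms; the second reaction has one such mode fewer at its saddle point and one bond to hydrogen that breaks, O12-H12; the first reaction has none fewer and none that breaks. The modes above 2,500 cm-1 move the first reaction's barrier by -0.5 and the second's by -5.7 kcal/mol: the second reaction's part is the lower; all other modes together move the first's by -0.5 and the second's by +1.8 kcal/mol. As in 79 of 100 pairs of this kind, the reaction with a hydrogen among the atoms whose bonds form or break has the lower zero-point step; this share is counted over all pairs of the kind, and asks only which zero-point step is the lower. Stretches of bonds to hydrogen make up the modes above 2,500 cm-1; the second reaction's saddle point has one such stretch fewer than the reactant, that of the bond to hydrogen that breaks, and that stretch's zero-point energy comes off the barrier; of the gap of 5.2 kcal/mol that the modes above 2,500 cm-1 put between the two zero-point steps, all other modes together close 2.3 kcal/mol again.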